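On seeing `C[S:7]CC1CCCC1.C[CH2:9][Cl:4]>>C[S@+:7](CC1CCCC1)[CH2:9]C.[Cl-:4]`, the forecaster reasoned that neutral molecules would pass to a cation and an anion through a charge-separated transition state. As drawn, from left to right, this step is a bimolecular alkylation of a sulfide by an alkyl halide to a sulfonium salt. Partner A is `C[S:7]CC1CCCC1`, which bears S7, and partner B is `C[CH2:9][Cl:4]`, which bears Cl4 and C9. Partner A carries a methyl group and a cyclopentylmethyl group on S7, and partner B has C9 bonded to Cl4 and to a methyl group. S7-C9 forms and C9-Cl4 breaks. The product side is a cation with three carbon groups on S7, beside a free chloride ion.

The forecaster reasoned that sulfur would be a soft, polarizable attacker well suited to a saturated carbon. It expected the cyclopentylmethyl group to act at sulfur like an ordinary primary alkyl group. The methyl group on C9 was thought to raise the barrier slightly. The forecaster argued that chloride would depart only once its bond to carbon had stretched appreciably. It expected S7-C9 to remain clearly stretched over its final length at the saddle point. It expected C9-Cl4 to be clearly stretched over its starting length. The forecaster inferred from those two distances that the transition state would stand around the middle of the path. The forecaster concluded that the cost of building charge would leave a real barrier even with help from the polar medium.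

The path runs in one stage. The account of its geometry opens with the bond that breaks. At the start the calculation has C9-Cl4 measuring 1.84 Å at the reactant end of the path. The optimised saddle point shows C9-Cl4 measuring 2.41 Å at the transition state. The forecast of 2.35 Å for C9-Cl4 is 0.06 Å shorter than the calculated value and counts as a hit. The bond that forms can be read from its other end. The product structure has S7-C9 measuring 1.83 Å at the product end of the path, and the saddle point has S7-C9 measuring 2.54 Å at the transition state. The forecast of 2.40 Å for S7-C9 is 0.14 Å shorter than the calculated value and counts as a hit. The three reacting atoms are arranged with an angle S7-C9-Cl4 of 161° at the transition state.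

Turning from distances to the electrons, by bond order is meant the Wiberg bond order in the IAO basis, by charge the IAO charge, at B3LYP-D3(BJ)/ma-def2-SVP (with p functions on hydrogen). The saddle point carries an S7-C9 bond order of 0.37 at the transition state and a C9-Cl4 bond order of 0.42. Set against the two ends of the path, S7-C9 has covered 38% of the way to its product bond order. For the other bond, C9-Cl4 has covered 56% of the way to its product bond order. On average the two forming and breaking bonds stand at 47% of their change in bond order, and the computed structure has a synchronicity of 0.81 at the transition state. The blind forecast that the transition state would be central holds: this is a central transition state.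

The atomic charges come next. The path starts with Cl4 with a charge of -0.20 e at the reactant end of the path and arrives at Cl4 with a charge of -0.67 e at the transition state. At the attacking atom it starts with S7 with a charge of 0.02 e at the reactant end of the path and arrives at S7 with a charge of 0.24 e at the transition state. The central carbon goes from C9 with a charge of -0.18 e at the reactant end of the path to C9 with a charge of -0.09 e at the transition state.

The orbitals of the separate partners can be set side by side. The gap from the HOMO of partner B to the LUMO of partner A at B3LYP-D3(BJ)/ma-def2-SVP (with p functions on hydrogen), 8.5 eV, is larger than the gap from the HOMO of partner A to the LUMO of partner B at B3LYP-D3(BJ)/ma-def2-SVP (with p functions on hydrogen), 6.3 eV.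

Energies enter at this point. Unless something else is named, an energy here is an electronic energy at ωB97M-V/def2-TZVP on geometries from B3LYP-D3(BJ)/ma-def2-SVP (with p functions on hydrogen) in a conductor-like polarizable continuum model of acetonitrile, and a barrier is counted from the separated molecules; the geometries were optimised in that medium too. The price of bringing each partner to its saddle-point shape is the natural place to start. The electronic distortion energy of partner B at B3LYP-D3(BJ)/ma-def2-SVP (with p functions on hydrogen) in a conductor-like polarizable continuum model of acetonitrile, 23.5 kcal/mol, is larger than that of partner A, 0.2 kcal/mol. Opposite these costs stands an electronic interaction energy of -10.5 kcal/mol between the two distorted partners at the transition state at B3LYP-D3(BJ)/ma-def2-SVP (with p functions on hydrogen) in a conductor-like polarizable continuum model of acetonitrile.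

The medium has its own entry in the account. Going from the gas phase to a conductor-like polarizable continuum model of acetonitrile at B3LYP-D3(BJ)/ma-def2-SVP (with p functions on hydrogen), both on the geometries optimised in a conductor-like polarizable continuum model of acetonitrile, in electronic energy, lowers the barrier, counted from the separated molecules, by 10.2 kcal/mol.

The two ends of the step are related by a reaction energy in electronic energy between the separate, relaxed molecules of the two sides at ωB97M-V/def2-TZVP//B3LYP-D3(BJ)/ma-def2-SVP (with p functions on hydrogen) in a conductor-like polarizable continuum model of acetonitrile that comes to -2.4 kcal/mol.

That leaves the height of the climb across the functionals. For the same set of structures, keeping the structures of the saddle point and of the minima on both sides as B3LYP-D3(BJ)/ma-def2-SVP (with p functions on hydrogen) gave them, the barrier in electronic energy above the separated molecules in a conductor-like polarizable continuum model of acetonitrile is 13.1 kcal/mol at B3LYP-D3(BJ)/ma-def2-SVP (with p functions on hydrogen), 15.4 kcal/mol at B3LYP-D3(BJ)/def2-TZVP, 22.4 kcal/mol at M06-2X/def2-TZVP, 18.9 kcal/mol at PBE0-D3(BJ)/def2-TZVP and 21.7 kcal/mol at ωB97M-V/def2-TZVP. The blind forecast of 25.0 kcal/mol for the barrier in electronic energy above the separated molecules at ωB97M-V/def2-TZVP//B3LYP-D3(BJ)/ma-def2-SVP (with p functions on hydrogen) in a conductor-like polarizable continuum model of acetonitrile lies 3.3 kcal/mol over the calculated value.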